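`C1CC1[NH+:5](C1CC1)[BH3-:3].O=[C:9]=[O:8]`

Two cyclopropyl groups sit on N5, and N5 also bears the hydrogen H5 and the boron B3. Each of these groups is a ring of three carbons, joined to N5 through one of them. B3 bears H3 and two further hydrogens that carry no label. As drawn, N5 has a formal plus charge and B3 a formal minus charge. The partner is carbon dioxide, with C9 between O8 and a second oxygen, double-bonded to both. The reaction as drawn is `C1CC1[NH+:5](C1CC1)[BH3-:3].O=[C:9]=[O:8]>>C1CC1[N:5](C1CC1)[BH2:3].O=[CH:9][OH:8]`.

Which hydrogens go where? H3 stands on boron in the reactant and on carbon in the product: B3-H3 breaks and H3-C9 forms. H5 stands on nitrogen in the reactant and on oxygen in the product: H5-N5 breaks and H5-O8 forms.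

What becomes of the carbon dioxide? C9 keeps both oxygens. C9-O8 drops to a single bond, O8 now carries the former H5, and the second oxygen stays double-bonded to C9. The product is formic acid, `O=[CH:9][OH:8]`, with the former H3 on C9.

What is left of the other partner? Boron and nitrogen stay bonded in `[BH2:3][N:5](C1CC1)C1CC1`. B3 keeps its two unnamed hydrogens and N5 keeps both cyclopropyl groups, and each of these atoms now has three neighbours and no formal charge. No bond of the cyclopropyl rings changes.

How high is the saddle point at which these bonds change?

Each number in a solvent rests on single points at the gas-phase geometries, in electronic energy at B3LYP-D3(BJ)/def2-SVP, and is set against the gas phase; the barrier is counted from the complex of the two partners; up to 0.5 kcal/mol counts as about the same. The calculation gives this step a barrier of 20.8 kcal/mol in the gas phase.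

Acetonitrile raises the barrier by 1.8 kcal/mol in the conductor-like model and raises it by 2.8 kcal/mol in SMD. Toluene raises the barrier by 1.0 kcal/mol in the conductor-like model and raises it by 0.7 kcal/mol in SMD. Acetonitrile leaves the barrier 0.8 kcal/mol above where toluene leaves it, both in the conductor-like model.

By charge is meant the IAO charge. The named atoms are the hydrogens H3 and H5, the boron B3 and the nitrogen N5 of the reactant, and C9 and O8 of carbon dioxide; at them B3-H3 and H5-N5 break, H3-C9 and H5-O8 form, and C9-O8 drops to a single bond. Signs aside, the named atoms bear 0.30 e less charge at the transition state than at the reactant end of the path. Take 100 steps computed alike whose named atoms bear over 0.10 e less charge, signs aside, at the transition state: acetonitrile in the conductor-like model lowers the barrier in 31 of them, leaves it about the same in 35 and raises it in 34; this step is among the 34 with the higher barrier; in SMD acetonitrile raises this step's barrier.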